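Start with the drawing: `CC[S@@:9](=O)COC.FC(F)(F)[C:6](=[O:4])[O:8][OH:5]>>CC[S:9](=O)(COC)=[O:5].FC(F)(F)[C:6]([OH:4])=[O:8]`. S9 carries an ethyl group, a methoxymethyl group and one oxygen already. On the other partner, C6 carries a trifluoromethyl group and the doubly bonded O4, and it is joined through O8 to O5, which holds H5. O5-O8 is the peroxide link. Reading the two sides against each other, S9-O5 forms, O5-O8 breaks, O5-H5 breaks and H5-O4 forms. C6-O4 drops to a single bond, and O8-C6 rises to a double bond.

As drawn, from left to right, this step is an oxidation of a sulfoxide to a sulfone by a peracid. The barrier is computed for the neutral sulfoxide and the neutral peracid in the gas phase, so it gives no rate, and this step alone does not show how a sulfoxide compares with its sulfide.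

How high is the barrier to this step? Does the figure change with the kind of energy quoted? And from which starting point is the count made?

Unless the sentence names something else, read every energy as electronic energy at ωB97M-V/def2-TZVP on geometries from B3LYP-D3(BJ)/def2-SVP in the gas phase and every barrier as measured from the separated molecules. The climb to the saddle point comes out as a 10.6 kcal/mol barrier in electronic energy above the separated molecules at ωB97M-V/def2-TZVP//B3LYP-D3(BJ)/def2-SVP in the gas phase. With the zero-point energy counted in, the step shows a 10.3 kcal/mol barrier in electronic energy with zero-point energy above the separated molecules at ωB97M-V/def2-TZVP//B3LYP-D3(BJ)/def2-SVP in the gas phase. Enthalpy is the next kind on the way, and there the calculation has a 10.6 kcal/mol barrier in enthalpy above the separated molecules at ωB97M-V/def2-TZVP//B3LYP-D3(BJ)/def2-SVP in the gas phase. Free energy brings a 21.0 kcal/mol barrier in free energy (harmonic, 1 atm) above the separated molecules at ωB97M-V/def2-TZVP//B3LYP-D3(BJ)/def2-SVP in the gas phase. With the low modes handled after Grimme, the step has a 23.1 kcal/mol barrier in free energy (low modes after Grimme, 1 atm) above the separated molecules at ωB97M-V/def2-TZVP//B3LYP-D3(BJ)/def2-SVP in the gas phase.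

That leaves the standard state. The standard state of a free energy for dissolved species is the reference concentration at which each molecule is counted. On the molar standard state, the harmonic treatment comes to a 19.1 kcal/mol barrier in free energy (harmonic, 1 M) above the separated molecules at ωB97M-V/def2-TZVP//B3LYP-D3(BJ)/def2-SVP in the gas phase. The Grimme treatment on that standard state comes to a 21.2 kcal/mol barrier in free energy (low modes after Grimme, 1 M) above the separated molecules at ωB97M-V/def2-TZVP//B3LYP-D3(BJ)/def2-SVP in the gas phase.

Now the starting point. The two partners also form a complex at the reactant end of the path, and from that minimum the step has a 14.2 kcal/mol barrier in electronic energy above the complex of the two partners at ωB97M-V/def2-TZVP//B3LYP-D3(BJ)/def2-SVP in the gas phase. Free energy counted from the complex stands at a 15.4 kcal/mol barrier in free energy (harmonic, 1 atm) above the complex of the two partners at ωB97M-V/def2-TZVP//B3LYP-D3(BJ)/def2-SVP in the gas phase.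

How far apart do the two zeros lie on the geometry level? Counted from the complex of the two partners the barrier in electronic energy at B3LYP-D3(BJ)/def2-SVP in the gas phase is 6.4 kcal/mol higher than counted from the separated molecules. One caution: in a basis of this size each partner borrows the other's basis functions once the two are close, which lowers the complex and the transition state by a few kcal/mol against the separated molecules (basis-set superposition).

Where does the step lead? The step has a reaction energy of -83.9 kcal/mol in electronic energy between the minima at the two ends of the path at ωB97M-V/def2-TZVP//B3LYP-D3(BJ)/def2-SVP in the gas phase. The path shows a reaction energy of -70.9 kcal/mol in electronic energy between the minima at the two ends of the path at B3LYP-D3(BJ)/def2-SVP in the gas phase.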